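Student: Which bonds change when these two molecules meet, and how high is the barrier?

Tutor: Let us start with what the drawing itself offers: `C/[N+:2]([CH2-:4])=[CH:6]/c1ccccc1.FC(F)(F)[C:3]#[CH:5]>>C[N:2]1[CH2:4][C:3](C(F)(F)F)=[CH:5][C@@H:6]1c1ccccc1`. In the molecule on the left, N2 carries a methyl group, which remains on N2 in the product, and it has two further carbon neighbours that take part in the step. C4 is a methylene end, joined to N2 by a single bond and drawn with a formal minus charge, while N2 is drawn with a formal plus charge. C6 is joined to N2 by a double bond and carries one hydrogen and a phenyl group. In the molecule on the right, C3 and C5 are the two carbons of a triple bond. C3 carries the trifluoromethyl group and C5 carries a hydrogen, so C5 is the terminal end of the alkyne.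

Now set the product beside them. It holds all five labelled atoms in one ring, and the ring as drawn has five members: N2, C4, C3, C5 and C6. Walking round it, you find C4 bonded to C3 and C6 bonded to C5. So the methylene end meets the carbon bearing the trifluoromethyl group, and the carbon bearing the phenyl group meets the carbon bearing the hydrogen.

Two bonds form, then: C4-C3 and C6-C5. C6-N2 drops to a single bond. C5-C3 drops to a double bond, which stands in the ring of the product. The formal charges on N2 and C4 are gone from the product as drawn, and C6 is now a stereocentre, with the phenyl group, a hydrogen, N2 and C5 around it. At the saddle point the reacting atoms form a ring of five atoms, and both new bonds belong to this same step.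

What remains is the height of that pass, and here the drawing hands over to the calculation.

Each number in a solvent rests on single points at the gas-phase geometries, in electronic energy at B3LYP-D3(BJ)/def2-SVP, and is set against the gas phase; the barrier is counted from the complex of the two partners; up to 0.5 kcal/mol counts as about the same.

For this step the calculation gives a barrier of 1.7 kcal/mol in the gas phase.

In the conductor-like model acetonitrile lowers the barrier by 0.7 kcal/mol and toluene lowers it by 0.4 kcal/mol: the second counts as about the same as in the gas phase.

In SMD acetonitrile lowers the barrier by 0.8 kcal/mol and toluene lowers it by 0.4 kcal/mol: the second counts as about the same as in the gas phase.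

Which of the two continuum models is used, the conductor-like one or SMD, moves the barrier by no more than 0.5 kcal/mol for either solvent.

By charge is meant the IAO charge.

The labelled atoms are N2, the nitrogen bearing the methyl group, C4, the methylene carbon, C6, the carbon bearing the phenyl group, and C3 and C5, the alkyne carbons bearing the trifluoromethyl group and the hydrogen; at them C4-C3 and C6-C5 form, C6-N2 drops to a single bond and C5-C3 drops to a double bond.

Signs aside, the labelled atoms bear about as much charge at the transition state as at the reactant end of the path.

Of every 100 steps computed alike whose labelled atoms bear about as much charge, signs aside, at the transition state, acetonitrile in the conductor-like model lowers the barrier in 55, leaves it about the same in 33 and raises it in 12: this step is one of the 55 with the lower barrier; in SMD acetonitrile lowers this step's barrier.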